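`CC(C)C[C:4]#[N+:8][S-:7].CS[CH:1]=[CH2:6]`

You have two bonds to make here, C4-C1 and S7-C6, in this reaction: `CC(C)C[C:4]#[N+:8][S-:7].CS[CH:1]=[CH2:6]>>CS[C@H:1]1[C:4](CC(C)C)=[N:8][S:7][CH2:6]1`. The step drawn here, read from left to right, is a 1,3-dipolar cycloaddition of a nitrile sulfide to an alkene.

What do you have on the left? The nitrile sulfide is a linear run of three atoms, C4, N8 and S7, with a triple bond C4-N8. As drawn, N8 carries a formal positive charge and S7 a formal negative charge. C4 bears an isobutyl group: a methylene joined to a carbon with two methyl groups.

And its partner? That is methyl vinyl sulfide, with a carbon-carbon double bond, C1-C6. C1 bears one hydrogen and the sulfur of the methylthio group, and C6 is a methylene end with two hydrogens.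

Which ends meet? Follow the labels. C4, the carbon of the nitrile sulfide, bonds to C1, the carbon that bears the methylthio group. S7 bonds to C6, the methylene end. Then look at the two old multiple bonds: C4-N8 drops to a double bond, and C1-C6 drops to a single bond. What becomes of the formal charges on N8 and S7? The product as drawn has none. None of the bonds at the methylthio sulfur changes, and the isobutyl group stays as drawn.

What is new in the product? The two new bonds close a five-membered ring of C1, C4, N8, S7 and C6. It holds one sulfur in the ring and has a second sulfur outside it, on C1, which is drawn as a stereocentre.

Both barriers are electronic energies in the gas phase, counted from the separated molecules, on geometries from B3LYP-D3(BJ)/def2-SVP. Between B3LYP/def2-SVP and B3LYP-D3(BJ)/def2-SVP this step's barrier moves by -10.7 kcal/mol: from 15.5 kcal/mol to 4.8 kcal/mol. The class's own record, 453 steps computed alike: a median move of -9.6 kcal/mol, eight of ten from -11.5 kcal/mol to -7.5 kcal/mol: this step lies inside that span. For a next step of this class computed alike: add the class's median to the barrier at B3LYP/def2-SVP and allow for 2.1 kcal/mol: so near the sum came to the barrier at B3LYP-D3(BJ)/def2-SVP in eight of ten or more of these steps. For this step the sum is 5.9 kcal/mol and the barrier at B3LYP-D3(BJ)/def2-SVP 4.8 kcal/mol: 1.1 kcal/mol apart, within the allowance.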